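The bonds to be made in `C[CH:5]=[N+:4]=[N-:8].C/[CH:2]=[CH:6]/[N+](=O)[O-]>>C[C@H:5]1[N:4]=[N:8][C@@H:2](C)[C@@H:6]1[N+](=O)[O-]` are C5-C6 and N8-C2, and no link between two atoms is lost as drawn. As drawn, from left to right, this step is a 1,3-dipolar cycloaddition of a diazo compound to an alkene. In the diazo compound, C5 carries a methyl group and a hydrogen and is doubly bonded to N4, which bears the positive formal charge, while the terminal N8 bears the negative one. In the alkene, C2 carries a methyl group and C6 carries the nitro group, with a double bond between them. The new bonds therefore join C5 to the carbon with the nitro group and N8 to the carbon with the methyl group. C5-N4 drops to a single bond, and C6-C2 drops to a single bond. The product is a ring of five atoms, running C5, N4, N8, C2, C6, with a double bond drawn between N4 and N8. Neither of these two nitrogens carries a formal charge in the product, and the nitro group on C6 is the one charged site left. At the saddle point, the reacting atoms form a ring of five atoms.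

The saddle point and the minima on both sides were optimised at B3LYP-D3(BJ)/def2-SVP in the gas phase, and each other level named below is a single point on those geometries. How high does the saddle point stand above the separated molecules at each level? How far apart do the levels place it, and what happens to the reaction energy?

In what follows, energies are given in electronic energy at B3LYP-D3(BJ)/def2-SVP in the gas phase and a barrier is counted from the separated molecules, unless something else is named. The optimised saddle point carries a barrier of 5.7 kcal/mol above the separated molecules, in electronic energy at B3LYP-D3(BJ)/def2-SVP in the gas phase. The first single point returns a barrier of 12.2 kcal/mol above the separated molecules, in electronic energy at B3LYP/6-31G(d)//B3LYP-D3(BJ)/def2-SVP in the gas phase. The second single point yields a barrier of 4.7 kcal/mol above the separated molecules, in electronic energy at PBE0-D3(BJ)/def2-SVP//B3LYP-D3(BJ)/def2-SVP in the gas phase. For the third single point, the calculation arrives at a barrier of 11.5 kcal/mol above the separated molecules, in electronic energy at ωB97X-D/def2-TZVP//B3LYP-D3(BJ)/def2-SVP in the gas phase.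

Now the reaction energies, from the two reactants to the ring product. The optimised minima give a -35.3 kcal/mol reaction energy between the separate, relaxed molecules of the two sides, in electronic energy at B3LYP-D3(BJ)/def2-SVP in the gas phase. The first single point returns a -31.7 kcal/mol reaction energy between the separate, relaxed molecules of the two sides, in electronic energy at B3LYP/6-31G(d)//B3LYP-D3(BJ)/def2-SVP in the gas phase. The second yields a -43.2 kcal/mol reaction energy between the separate, relaxed molecules of the two sides, in electronic energy at PBE0-D3(BJ)/def2-SVP//B3LYP-D3(BJ)/def2-SVP in the gas phase. The third comes to a -38.6 kcal/mol reaction energy between the separate, relaxed molecules of the two sides, in electronic energy at ωB97X-D/def2-TZVP//B3LYP-D3(BJ)/def2-SVP in the gas phase.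

How far does each barrier stand from that of the geometry's own level? Taking the single points in the same order, going from B3LYP-D3(BJ)/def2-SVP to B3LYP/6-31G(d)//B3LYP-D3(BJ)/def2-SVP, in electronic energy in the gas phase, raises the barrier, counted from the separated molecules, by 6.5 kcal/mol. For the second, going from B3LYP-D3(BJ)/def2-SVP to PBE0-D3(BJ)/def2-SVP//B3LYP-D3(BJ)/def2-SVP, in electronic energy in the gas phase, moves the barrier, counted from the separated molecules, by 1.0 kcal/mol: the two values count as about the same. For the third, going from B3LYP-D3(BJ)/def2-SVP to ωB97X-D/def2-TZVP//B3LYP-D3(BJ)/def2-SVP, in electronic energy in the gas phase, raises the barrier, counted from the separated molecules, by 5.8 kcal/mol.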